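Two bonds have to be broken in `COC(=O)[C:7]1=[C:10](N(C)C(C)=O)[N:9](C)[C:4](=[O:3])[C:1]1=[O:5]>>COC(=O)[C:7](/[C:10](N(C)C(C)=O)=[N:9]/C)=[C:1]=[O:5].[C-:4]#[O+:3]`, N9-C4 and C4-C1, and none has to be made between atoms that start out unconnected. As drawn, from left to right, this step is a loss of carbon monoxide from a pyrrole-2,3-dione to an imidoylketene. The reactant `COC(=O)[C:7]1=[C:10](N(C)C(C)=O)[N:9](C)[C:4](=[O:3])[C:1]1=[O:5]` is a five-membered ring of C1, C4, N9, C10 and C7. C4 is an amide carbonyl carbon, carrying O3 and bonded to the ring nitrogen N9, which has a methyl group on it. C1 is a ketone carbon, carrying O5 and standing between C4 and C7. C7 and C10 share the ring's carbon-carbon double bond. C7 carries a methyl ester group. C10 carries a second nitrogen, outside the ring, with a methyl group and an acetyl group on it. With N9-C4 and C4-C1 gone, C4 leaves the ring along with O3 as `[C-:4]#[O+:3]`, and C4-O3 rises to a triple bond. The open chain left behind is `C/[N:9]=[C:10](/[C:7](=[C:1]=[O:5])C(=O)OC)N(C)C(C)=O`. In it N9-C10 rises to a double bond, which makes an imine. C7-C10 drops to a single bond. C1-C7 rises to a double bond, and C7, C1 and O5 make up the ketene end of the chain. C7 stands at the centre of the product: it bears the ester group, the ketene carbon C1 and the imine carbon C10.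

The zero of every barrier is the reactant at its lowest located minimum; every barrier here is an electronic energy at B3LYP-D3(BJ)/def2-SVP; the geometries are those optimised in the gas phase, and a solvent model enters by single-point energies on them. This step's barrier is 44.1 kcal/mol in the gas phase and 47.1 kcal/mol in a conductor-like polarizable continuum model of toluene: the change of medium shifts the barrier by +3.0 kcal/mol. Looking at all 245 counted steps of this class, the barrier shifts by a median of +2.8 kcal/mol, in eight of ten steps by +2.1 kcal/mol to +3.2 kcal/mol; this step is one of the counted; it lies within that span. With a further step of the class in view, add 2.8 kcal/mol to its barrier in the gas phase to estimate the one in the conductor-like model of toluene; that estimate has a margin of 0.7 kcal/mol, the farthest that the span runs from its median; the margin is on the shift alone, not on how true the continuum model is. With this step's own numbers the rule reads 44.1 kcal/mol plus 2.8 kcal/mol, or 46.9 kcal/mol, beside 47.1 kcal/mol computed in the conductor-like model of toluene; the gap, 0.2 kcal/mol, lies inside the margin; with nothing added the gap would be 3.0 kcal/mol.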